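`F/[CH:9]=[CH:1]/[CH:5]=[CH2:2].O=C1C=C(Cl)C(=O)[CH:4]=[CH:6]1`

Look at the group on C9 before anything else. In `F/[CH:9]=[CH:1]/[CH:5]=[CH2:2]` C9 carries a fluoro group, in `C/[CH:9]=[CH:1]/[CH:5]=[CH2:2]` a methyl group, in `FC(F)(F)/[CH:9]=[CH:1]/[CH:5]=[CH2:2]` a trifluoromethyl group and in `Br/[CH:9]=[CH:1]/[CH:5]=[CH2:2]` a bromo group. C9 is one terminus of the diene, and C2, the other terminus, is a methylene end in all four. The other molecule never changes: `O=C1C=C(Cl)C(=O)[CH:4]=[CH:6]1`, a quinone that offers the double bond between C4 and C6. Each of these two carbons carries one hydrogen and is bonded to a carbonyl carbon. The chlorine stands on the other carbon-carbon double bond of the ring and is bonded to neither of them.

What happens in all four? Take `F/[CH:9]=[CH:1]/[CH:5]=[CH2:2].O=C1C=C(Cl)C(=O)[CH:4]=[CH:6]1>>O=C1C=C(Cl)C(=O)[C@@H:4]2[C@@H:9](F)[CH:1]=[CH:5][CH2:2][C@H:6]12` as your example. C2-C6 forms and C9-C4 forms, and the reacting atoms make a ring of six atoms at the transition state. C5-C1 rises to a double bond. C2-C5 drops to a single bond, C1-C9 drops to a single bond and C6-C4 drops to a single bond. All of this belongs to one reaction step.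

So the group that varies sits directly on an atom that takes up a new bond. In each product it stays on C9, now a carbon of the new six-membered ring and bonded to C4. You can sort the four as drawn: in the fluoro and bromo members a halogen is attached to C9, and in the methyl and trifluoromethyl members a carbon is attached to it.

What would you forecast from these drawings alone? The forecaster reasoned that the quinone would be a strongly electron-poor partner. The forecaster reasoned that the barrier would then depend mainly on how electron-rich the diene would be. A group on a terminus should feed straight into the diene's highest occupied orbital. The forecaster expected that the methyl group would lift that orbital most cleanly and give the lowest barrier. The forecaster judged that the fluoro group would come second, with its lone-pair donation only partly offset by its inductive pull. The bromo group should come third, with a diffuse lone pair that would overlap poorly with the carbon pi system. The forecaster expected that the trifluoromethyl group would give the highest barrier, with strong withdrawal and no donation to help the diene.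

Now the calculation has its say. Energies are given in electronic energy at ωB97M-V/def2-TZVP//B3LYP-D3(BJ)/def2-SVP in the gas phase, unless something else is named, and a barrier is counted from the separated molecules. Each member's transition state is the exo one; the endo paths are not compared here. How high are the barriers, then? The blind forecast that the barriers would rise in the order the methyl member, the fluoro member, the bromo member and the trifluoromethyl member holds as far as the calculation tells them apart: in rising order of the barrier in electronic energy above the separated molecules at ωB97M-V/def2-TZVP//B3LYP-D3(BJ)/def2-SVP in the gas phase: the methyl member, 13.9 kcal/mol; the fluoro member, 16.6 kcal/mol, and the bromo member, 17.1 kcal/mol, about the same; the trifluoromethyl member, 19.6 kcal/mol. The series comes out with a range of 5.7 kcal/mol between the lowest and the highest value of the barrier in electronic energy above the separated molecules at ωB97M-V/def2-TZVP//B3LYP-D3(BJ)/def2-SVP in the gas phase in the series. Beside that stands a range of 5.6 kcal/mol between the lowest and the highest value of the barrier in electronic energy above the separated molecules at B3LYP-D3(BJ)/def2-SVP in the gas phase in the series.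

Which other quantity moves from member to member along with the barrier? Start with the reaction energy. In rising order of the reaction energy in electronic energy between the separate, relaxed molecules of the two sides at ωB97M-V/def2-TZVP//B3LYP-D3(BJ)/def2-SVP in the gas phase: the bromo member, -46.3 kcal/mol, and the trifluoromethyl member, -45.9 kcal/mol, and the fluoro member, -45.4 kcal/mol, about the same; the methyl member, -44.0 kcal/mol.

Next, the transition state itself. Bond orders are Wiberg bond orders in the IAO basis and charges are IAO charges, at B3LYP-D3(BJ)/def2-SVP. The transition state is early in all four members. How far have the two new bonds come? The two forming bonds have made 34% of their change in bond order on average at the transition state of the fluoro member, and the two forming bonds have made 37% of their change in bond order on average at the transition state of the methyl member. For the other two, the two forming bonds have made 35% of their change in bond order on average at the transition state of the trifluoromethyl member, and the two forming bonds have made 36% of their change in bond order on average at the transition state of the bromo member.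

How evenly do they change? Here you meet a synchronicity of 0.88 at the transition state of the fluoro member and a synchronicity of 0.79 at the transition state of the methyl member. Beside them stand a synchronicity of 0.92 at the transition state of the trifluoromethyl member and a synchronicity of 0.83 at the transition state of the bromo member.

Now go to the atoms that meet. Start with C4, the quinone partner of C9. It carries -0.20 e on C4 at the transition state of the fluoro member and -0.20 e on C4 at the transition state of the methyl member. The other two members show -0.18 e on C4 at the transition state of the trifluoromethyl member and -0.19 e on C4 at the transition state of the bromo member.

The varied group sits on C9. The next atom to ask about is C9. In rising order of the charge on C9 at the transition state: the bromo member, -0.18 e, and the trifluoromethyl member, -0.17 e, about the same; the methyl member, -0.05 e; the fluoro member, 0.20 e. Does the charge on C9 go along with the barrier here? Among the four members, in three of the four pairs that differ in both, the lower barrier in electronic energy above the separated molecules at ωB97M-V/def2-TZVP//B3LYP-D3(BJ)/def2-SVP in the gas phase goes with the more positive charge on C9 at the transition state, in the other one with the more negative; in one further pair the barrier differs though that charge does not.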